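What sits at the reacting atoms in `[CH:1]#[N+:4][NH-:9].C1CC[C:6](=[O:7])C1>>C1CC[C:6]2(C1)[NH:9][N:4]=[CH:1][O:7]2`?

On the left, C1 carries one hydrogen and is triply bonded to N4. N4 bears a positive formal charge, and N9, with one hydrogen, bears a negative one. No carbon group stands on this chain of three atoms. In cyclopentanone, C6 is the carbonyl carbon, double-bonded to O7 and flanked by two of the four methylene groups of the five-membered ring.

As drawn, from left to right, this step is a 1,3-dipolar cycloaddition of a nitrile imine to a carbonyl group.

What is the molecule on the right? It is a single spiro compound. C1, N4, N9, C6 and O7 make a new five-membered ring, and C6 also belongs to the carbocycle.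

Which bonds are new, and which are gone? C1-O7 and N9-C6 are the new bonds. No pair of atoms comes apart: C1-N4, triple on the left, is double on the right, and O7-C6 drops to a single bond. N4 and N9 are neutral as drawn in the product.

One set of geometries, optimised at B3LYP-D3(BJ)/def2-SVP, serves both levels; electronic energies in the gas phase are used throughout; a reaction energy is the difference between the separate, relaxed molecules of the two sides.

This step's reaction energy is -47.3 kcal/mol at B3LYP-D3(BJ)/def2-SVP and -41.5 kcal/mol at B3LYP-D3(BJ)/def2-TZVP: a shift of +5.8 kcal/mol.

Over 67 counted steps of this class, the shift has a median of +6.4 kcal/mol, eight of ten from +5.2 kcal/mol to +7.9 kcal/mol; among those counted, this step lies inside that span.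

For a further step of this class, its reaction energy at B3LYP-D3(BJ)/def2-SVP plus 6.4 kcal/mol stands for the one at B3LYP-D3(BJ)/def2-TZVP, with a margin of 1.5 kcal/mol, as far as that span reaches from the median; the margin is on the shift between the two levels alone, not on how accurate either level is.

On this step: -47.3 kcal/mol plus 6.4 kcal/mol gives -40.9 kcal/mol; the value computed at B3LYP-D3(BJ)/def2-TZVP is -41.5 kcal/mol; the difference, 0.6 kcal/mol, is inside the margin. With the geometries unchanged, a better level, ωB97M-V/def2-TZVP, gives this step a reaction energy of -53.2 kcal/mol.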